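`C[CH2:9][C:3](O)(C[C:7](O)=[O:6])[NH2:1]`

Let us put the bond changes on the board. C9-C7 forms and O6-H1 forms; C3-C9 breaks and N1-H1 breaks. Beside these, the drawing has C3-N1 rise to a double bond and C7-O6 drop to a single bond.

The reactant is `CCC(N)(O)CC(=O)O`, with labels `C[CH2:9][C:3](O)(C[C:7](O)=[O:6])[NH2:1]`. C3 carries four things: a hydroxyl group, the amino group with N1 and H1, the ethyl group that is attached through C9, and a methylene that links on to C7. C7 is the carbon of the carboxylic acid and O6 is its carbonyl oxygen. The product is `[H]/N=C(\O)CC(O)(O)CC`, with labels `[H]/[N:1]=[C:3](\O)C[C:7](O)([OH:6])[CH2:9]C`. There the ethyl group sits on C7, the former H1 sits on O6, and N1 is doubly bonded to C3. So an ethyl group moves from one carbon to another across the methylene bridge, and a hydrogen moves from nitrogen to oxygen in the same step. The reacting atoms form a ring of six atoms at the transition state.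

What do we want to know? Where on the path does the transition state lie? Do the carbon shift and the hydrogen shift go as one event, or one after the other? How high is the climb?

We need our conventions on the board: what follows is electronic energy at B3LYP-D3(BJ)/def2-SVP in the gas phase wherever nothing else is named, with each barrier counted from the minimum at the reactant end of the path, and the bond orders are of Wiberg's kind, in the IAO basis.

We walk along from the reactant end and look at C9 between its two carbons, and at H1 between nitrogen and oxygen. 23% into the stretch of the path in which the bonds change, the electronic energy at B3LYP-D3(BJ)/def2-SVP in the gas phase stands at 52.7 kcal/mol above the minimum at the reactant end of the path; C9-C7 is 2.43 Å long (bond order 0.06), O6-H1 is 1.84 Å long (0.06), C3-C9 is 2.14 Å long (0.66), N1-H1 is 1.02 Å long (0.84).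

Next we ask for the top. On the position of the saddle point, the transition state lies at 55% of the stretch of the path in which the bonds change. The atoms to watch there are again C9 and H1: 55% into the stretch of the path in which the bonds change, the electronic energy at B3LYP-D3(BJ)/def2-SVP in the gas phase stands at 71.6 kcal/mol above the minimum at the reactant end of the path; C9-C7 is 2.14 Å long (bond order 0.42), O6-H1 is 1.64 Å long (0.15), C3-C9 is 2.44 Å long (0.21), N1-H1 is 1.07 Å long (0.73).

Beyond the top, the thing to look at is the hydrogen, and what remains between C9 and the carbon it came from. 74% into that stretch the energy stands at 61.7 kcal/mol; C9-C7 is 1.93 Å long (bond order 0.72), O6-H1 is 1.34 Å long (0.37), C3-C9 is 2.56 Å long (0.03), N1-H1 is 1.23 Å long (0.51).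

Now the question of sequence. For the old carbon-carbon bond against the hydrogen transfer, along the path C3-C9 changes before O6-H1, and along the path N1-H1 lags behind C3-C9. For the two bonds to H1 themselves, along the path N1-H1 and O6-H1 change together. As for the shape of the whole profile, the path has a single stage.

That leaves the height. For the ethyl shift with its hydrogen transfer the calculation finds a 71.6 kcal/mol barrier in electronic energy above the minimum at the reactant end of the path at B3LYP-D3(BJ)/def2-SVP in the gas phase. A single point on the same geometries yields a 78.7 kcal/mol barrier in electronic energy above the minimum at the reactant end of the path at ωB97M-V/def2-TZVP//B3LYP-D3(BJ)/def2-SVP in the gas phase.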